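Two drawings to begin with: the first reaction is `O[C@H:11]([C:1]#[CH:2])[CH:13]=[O:14]>>[O+:14]#[C-:13].O[CH:11]=[C:1]=[CH2:2]`, and the second reaction is `N[CH:6]1[N:10]=[N:5][O:12][CH2:9]1>>N[CH:6]=[CH2:9].[N+:5](=[N-:10])=[O:12]`. When a small hydroxy aldehyde carrying an alkyne throws off carbon monoxide, and a five-membered ring carrying an amino group throws off nitrous oxide, which of the two has the higher barrier, counted in electronic energy and counted in free energy?

I read the first reaction the way I read any substrate on a route plan, group by group. The reactant is a chain of four carbons with no ring in it. At one end sits a terminal alkyne: C2 carries one hydrogen and is triply bonded to C1. At the other end sits an aldehyde: C13 is doubly bonded to O14 and carries H13. Between them stands C11, which joins C1 to C13 and also holds a hydroxyl group and one hydrogen. C11 has four different things on it and is drawn as a defined stereocentre. Now across the arrow. H13 leaves C13 and ends up on C2, the alkyne's terminal carbon: C13-H13 breaks and C2-H13 forms. C11-C13 breaks as well, and that cuts the aldehyde carbon off the chain. C13 goes off with O14 as carbon monoxide, drawn with a minus charge on C13 and a plus charge on O14. C13-O14 rises to a triple bond. The three carbons left make an allene. C1-C2 drops to a double bond and C11-C1 rises to a double bond, which leaves C2, C1 and C11 in a row joined by two double bonds. The hydroxyl group stays on C11, and C2 ends as a methylene end with two hydrogens. C11 now has three neighbours and its stereocentre is gone. That makes one bond formed, two broken and three others changing order, with one molecule in and two out. Five of the six named atoms form a ring at the transition state, and a bond that changes lies outside it.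

The second reaction starts from a ring, and a ring is the first thing I look at in any drawing. Five atoms make it up: C6, N10, N5, O12 and C9. N10 and N5 share a double bond, N5 is bonded to O12, O12 to C9, C9 to C6, and C6 back to N10. C9 is a methylene carbon with two hydrogens. C6 carries one hydrogen and an amino group, which sits outside the ring and bears no label. Two ring bonds go across the arrow: C6-N10 breaks and C9-O12 breaks. The drawing has no new bond between atoms that started apart. The ring opens into two fragments. C6-C9 rises to a double bond, and those two carbons leave as an alkene with the amino group on C6 and two hydrogens on C9. O12-N5 rises to a double bond. N10, N5 and O12 leave as nitrous oxide, a chain of three atoms with N5 in the middle, a plus charge on N5 and a minus charge on N10. N5 and N10 are drawn doubly bonded on both sides of the arrow. Every hydrogen stays on the atom that held it in the reactant. The reacting atoms form a ring of five atoms at the transition state.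

Now the two drawings side by side. Each reactant has six heavy atoms, and each comes apart into two molecules. Each throws off a small molecule drawn with formal charges, and each keeps its heteroatom group on the carbon fragment, the hydroxyl group in one case and the amino group in the other. Each ends with a carbon-carbon double bond where the reactant had a single bond. The drawings part ways just as plainly. One reactant is an open chain with an alkyne and an aldehyde; the other is a ring with a nitrogen-nitrogen double bond and a nitrogen-oxygen single bond. Set against each other, one or more of the bonds that form or break in the first reaction end at a hydrogen atom, in the second reaction none does; both start from one molecule and end as more than one; the two are paired because their electronic barriers lie within 5.0 kcal/mol, their heavy atoms within three, they share no molecule and are not of one class.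

Counting bonds to hydrogen off the drawings, the first reactant has four, one on oxygen and three on carbon, and the second has five, two on the amino nitrogen and three on carbon. All barriers here stand at ωB97M-V/def2-TZVP on geometries from B3LYP-D3(BJ)/def2-SVP in the gas phase; each barrier is counted from the minimum at the reactant end of the path. Temperature 298.15 K; zero-point and thermal terms from a frequency calculation at B3LYP-D3(BJ)/def2-SVP. From electronic energy to free energy, the first reaction's barrier in kcal/mol reads 45.7 (electronic energy), 41.5 (zero-point energy added), 41.6 (enthalpy), 41.1 (free energy, harmonic, 1 atm), 41.3 (free energy, low modes after Grimme, 1 M). The second reaction's barrier in kcal/mol: electronic energy 41.2; with zero-point energy 38.9; enthalpy 39.2; free energy (harmonic, 1 atm) 38.7; free energy (low modes after Grimme, 1 M) 38.6.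

The left side of each drawing holds one molecule, and the right side holds two. A move of the standard state from 1 atm to 1 M changes neither free-energy barrier: one species goes in and one saddle point comes out in each reaction. Apart from the standard state, the last step moves the first reaction's barrier by about +0.3 and the second's by about -0.1 kcal/mol: the low modes' treatment after Grimme.

The first reaction's barrier is the higher in both: by 4.5 kcal/mol in electronic energy and by 2.7 kcal/mol in free energy (low modes after Grimme, 1 M), a gap narrower by 1.8 kcal/mol. Zero-point energy changes the first reaction's barrier less the second's by -1.9, the step to enthalpy by -0.2, the step to free energy by 0.0 and the last step by +0.3 kcal/mol: -1.8 kcal/mol in all, from +4.5 kcal/mol in electronic energy to +2.7 kcal/mol in free energy (low modes after Grimme, 1 M); a plus raises the first reaction's barrier against the second's. No other step moves the gap as far as zero-point energy does; in 81 of every 100 pairs of this kind (a hydrogen at the changing bonds in one reaction alone; both from one molecule to more than one) drawn as this one is, computed alike, in which one step leads at all, the same step leads. Zero-point energy shifts the first reaction's barrier by -4.2 and the second reaction's by -2.3 kcal/mol; 1.9 kcal/mol lies between the two steps, and the lower one is the first reaction's.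

C13-H13 breaks at the aldehyde end of the chain, on the very carbon that leaves in carbon monoxide. The first reaction has four modes above 2,500 cm-1 in the reactant and three at the saddle point; the second has five and five; in both the first count equals the number of bonds to hydrogen atoms; C13-H13, the one bond to hydrogen that breaks in the first reaction, stands beside one such mode that is missing at its saddle point; the second reaction has no bond to hydrogen that breaks and keeps every such mode. With the drawn bonds to hydrogen on one side and everything else on the other, the first reaction's zero-point step has -4.1 from the modes above 2,500 cm-1 and -0.1 kcal/mol from all other modes together, the second's +0.6 and -2.9 kcal/mol: the part of the modes above 2,500 cm-1 is the lower in the first reaction, by 4.7 kcal/mol. For these two drawings, as in 82 of 100 pairs of this kind, the reaction with a hydrogen among the atoms whose bonds form or break has the lower zero-point step; this share is counted over all pairs of the kind, and asks only which zero-point step is the lower. In the first reaction one stretch of a bond to hydrogen, a mode above 2,500 cm-1, is there in the reactant and not at the saddle point: that of the bond that breaks; its zero-point energy comes off the barrier; of the 4.7 kcal/mol that the modes above 2,500 cm-1 put between the two zero-point steps, all other modes together take back 2.8 kcal/mol.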